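The ring of atoms in which the bonds change comes from the two molecules on the left of this reaction: `C=C[C:7]#[N+:2][O-:6].C/[CH:9]=[N:5]/c1ccc(F)cc1>>C=C[C:7]1=[N:2][O:6][C@H:9](C)[N:5]1c1ccc(F)cc1`.

As drawn, from left to right, this step is a 1,3-dipolar cycloaddition of a nitrile oxide to an imine.

What are the two molecules? The nitrile oxide is a chain of three atoms, C7, N2 and O6, with a triple bond between C7 and N2 and a single bond between N2 and O6. N2 bears a formal positive charge and O6 a formal negative charge. The imine has a double bond between C9 and N5. On the right stands one neutral molecule, a ring of five atoms that runs C7, N2, O6, C9, N5 and back to C7.

Which bonds are new on the product side? Two bonds form: C7-N5 and O6-C9. Each end of the three-atom chain finds its own end of the imine's double bond, the carbon C7 the nitrogen N5, and the oxygen O6 the carbon C9.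

Which bonds are gone? Nothing breaks apart between the labelled atoms, but two multiple bonds each lose one bond of their order. C7-N2, triple on the left, is drawn double on the right. N5-C9 drops to a single bond. The two formal charges are gone from N2 and O6.

What sits at the reacting atoms? C7 carries an ethenyl group. N5 carries a phenyl ring with fluorine para to the nitrogen. C9 carries a methyl group and a hydrogen, and in the product it is a stereocentre, drawn as one of its two mirror forms.

The class is one in which two molecules become one; everything here is at B3LYP-D3(BJ)/def2-SVP in the gas phase, the geometries and harmonic frequencies too; both reaction energies are taken between the separate, relaxed molecules of the two sides, the reactant side's energy being taken off the product side's.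

This step has an electronic reaction energy of -38.7 kcal/mol; with zero-point energy it stands at -34.5 kcal/mol: a correction of +4.2 kcal/mol.

The correction is a change in zero-point energy, the energy that every vibration keeps even at absolute zero: one molecule made from two has more vibrations than the two had together.

For the 22,029 computed steps of whatever class in which two molecules become one, the largest with 28 non-hydrogen atoms, the median correction is +4.5 kcal/mol, four in five from +3.4 kcal/mol to +5.6 kcal/mol; for a step whose class is not counted, that gives: electronic reaction energy plus 4.5 kcal/mol, margin 1.1 kcal/mol. That count is mostly of cycloadditions, though, and a whole class of any kind can lie outside its margin.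

Among 74 counted steps of this class the median correction is +4.1 kcal/mol; +3.5 kcal/mol to +5.0 kcal/mol holds four in five; the step told here stands inside that range.

The finer rule puts the reaction energy with zero-point energy of a further step of the class at its electronic reaction energy plus 4.1 kcal/mol, margin 0.9 kcal/mol (how far that range reaches from its median); it is the correction's spread that the margin measures: how accurate the reaction energy is at this level is another matter.

This step by the coarser rule: -34.2 kcal/mol, against -34.5 kcal/mol from the calculation, a gap of 0.3 kcal/mol, inside that rule's margin of 1.1 kcal/mol.

By the class's rule the estimate is -38.7 kcal/mol plus 4.1 kcal/mol, or -34.6 kcal/mol: a gap of 0.1 kcal/mol to the computed -34.5 kcal/mol, inside that rule's margin of 0.9 kcal/mol; the nearer estimate is the class's.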